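Read off the drawing, the reactant `C=[C:1]([C:8]#N)[C:9](O)=[O:7]` is an acrylic acid. C1 is the substituted carbon of the double bond. It carries three things: the terminal methylene group, the cyano group through C8, and the carboxyl carbon C9. C9 in turn bears a hydroxyl group and the carbonyl oxygen O7. The product `C=[C:1]1[O:7][C@@:9]1(O)[C:8]#N` keeps the methylene group on C1, and it has a three-membered ring made of C1, O7 and C9. The cyano group now sits on C9, next to the hydroxyl group.

Setting the two drawings side by side gives the list of changes. C1-C8 breaks. C9-C8 forms, which puts the cyano carbon on the former carboxyl carbon. C1-O7 forms and closes the small ring. C9-O7 drops to a single bond. The four reacting atoms C1, C8, C9 and O7 make up a four-membered ring at the transition state.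

What would one expect from the structures alone? The forecaster reasoned that a cyano group should migrate readily because its carbon could bridge two centres. It therefore expected C8 to sit roughly between C1 and C9 at the saddle point, with the bond to C1 substantially stretched. The forecaster judged the oxygen closure to be the harder part, since the carbonyl oxygen would have to pivot out of conjugation and reach over to C1 while giving up its double bond. It expected the distance from O7 to C1 to stay somewhat long, and it expected the breaking of the cyano bond to be further on than the making of the oxygen bond. The forecaster thought that the product should be much less stable than the open conjugated acid. It reasoned that neither the cyano group nor the hydroxyl group could offset that loss, so the barrier should be very large.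

Now the geometry. The calculation gives lengths of 1.68 Å for C9-C8 and 2.28 Å for C1-O7 and 2.15 Å for C1-C8 at the transition state. On the breaking bond: the forecast of 1.97 Å for C1-C8 came out 0.18 Å too short. On the ring-closing contact: the forecast of 2.08 Å for C1-O7 came out 0.20 Å too short.

How far has each bond come? A word on definitions: bond orders are Wiberg bond orders in the IAO basis and charges are IAO charges, at B3LYP-D3(BJ)/def2-SVP on the data set's geometries. For the cyano shift, C1-C8 has made 81% of its change in bond order at the transition state, and C9-C8 has made 65% of its change in bond order. For the ring closure, C1-O7 has made 22% of its change in bond order. On these two bonds at C1: the blind forecast that C1-C8 would be further along than C1-O7 at the transition state holds: C1-C8 is further along than C1-O7 at the transition state. The carbonyl bond is the remaining question, and the calculation gives a bond order of 1.36 for C9-O7 at the transition state. Over the whole set, on average the three forming and breaking bonds stand at 56% of their change in bond order, and the saddle point is central.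

What remains is the cost. The convention comes with it: unless something else is named, an energy here is an electronic energy at B3LYP-D3/TZVP in the gas phase, and a barrier is counted from the reactant as the data set optimised it on its own. The energies are the RGD1 data set's own, at B3LYP-D3/TZVP; the set assigned the saddle point to this reaction with a trained classifier and reports no path followed from it at a DFT level; bond orders and charges are ours, at B3LYP-D3(BJ)/def2-SVP on the data set's geometries. For the forward step the calculation gives a 117.0 kcal/mol barrier in electronic energy at B3LYP-D3/TZVP in the gas phase (above the reactant as the data set optimised it on its own). On that height: the blind forecast of 74.0 kcal/mol for the barrier in electronic energy at B3LYP-D3/TZVP in the gas phase (above the reactant as the data set optimised it on its own) came out 43.0 kcal/mol too low. Comparing the two sides, the calculation gives a reaction energy of 55.0 kcal/mol in electronic energy at B3LYP-D3/TZVP in the gas phase (between the molecules of the two sides, each as the data set optimised it on its own). For the way back from the small ring to the acid it gives a reverse barrier of 61.9 kcal/mol in electronic energy at B3LYP-D3/TZVP in the gas phase (above the product as the data set optimised it on its own).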